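Start with the drawing, before any energy: `CCC[C:9]1=[CH:7][CH:4]=[CH:5][S:6][C:2]1(C)C>>CCC[C:9](/[CH:7]=[CH:4]\[CH:5]=[S:6])=[C:2](C)C`. The reactant is a ring of six atoms, one of them sulfur. C2 carries two methyl groups and is bonded to S6. Next to it stands C9, which carries a propyl chain. On the right-hand side S6 and C2 are no longer joined, so S6-C2 breaks. C2-C9 rises to a double bond, and S6-C5 rises to a double bond. C9-C7 and C4-C5 drop to single bonds, and C7-C4 rises to a double bond.

As drawn, from left to right, this step is a six-electron ring opening of a 2H-thiopyran, in which the bond from sulfur to the saturated ring carbon breaks, to an open-chain thiocarbonyl compound with a cis middle double bond.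

What has to be known before anyone quotes a barrier for this step? How high is the saddle point, in which kind of energy, and counted from which zero? Those terms need fixing first: barriers are counted from the reactant at its lowest located minimum; unless something else is named they are given in electronic energy, in the gas phase, at ωB97M-V/def2-TZVP//B3LYP-D3(BJ)/def2-SVP. On that footing, the calculation arrives at a barrier in electronic energy above the reactant at its lowest located minimum at ωB97M-V/def2-TZVP//B3LYP-D3(BJ)/def2-SVP in the gas phase that comes to 31.5 kcal/mol.

Is a bare electronic energy enough? Zero-point energy is the vibrational energy that a molecule keeps even in its lowest state. With that term the saddle point stands at a barrier in electronic energy with zero-point energy above the reactant at its lowest located minimum at ωB97M-V/def2-TZVP//B3LYP-D3(BJ)/def2-SVP in the gas phase that comes to 29.9 kcal/mol. What about heat content? Enthalpy brings a barrier in enthalpy above the reactant at its lowest located minimum at ωB97M-V/def2-TZVP//B3LYP-D3(BJ)/def2-SVP in the gas phase that comes to 30.1 kcal/mol.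

And free energy, the quantity a sceptic asks for next? In its harmonic form the step has a barrier in free energy (harmonic, 1 atm) above the reactant at its lowest located minimum at ωB97M-V/def2-TZVP//B3LYP-D3(BJ)/def2-SVP in the gas phase that comes to 29.3 kcal/mol. Does the standard state matter for this count? The computed value here is a barrier in free energy (harmonic, 1 M) above the reactant at its lowest located minimum at ωB97M-V/def2-TZVP//B3LYP-D3(BJ)/def2-SVP in the gas phase that comes to 29.3 kcal/mol. How are the low modes handled? The other treatment yields a barrier in free energy (low modes after Grimme, 1 atm) above the reactant at its lowest located minimum at ωB97M-V/def2-TZVP//B3LYP-D3(BJ)/def2-SVP in the gas phase that comes to 29.5 kcal/mol. Its companion at the other standard state is a barrier in free energy (low modes after Grimme, 1 M) above the reactant at its lowest located minimum at ωB97M-V/def2-TZVP//B3LYP-D3(BJ)/def2-SVP in the gas phase that comes to 29.5 kcal/mol.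

Is there another place to begin the count? The path has a reactant end of its own, and the calculation places there a barrier in electronic energy above the minimum at the reactant end of the path at ωB97M-V/def2-TZVP//B3LYP-D3(BJ)/def2-SVP in the gas phase that comes to 30.7 kcal/mol.

Where does the step lead? The opening shows a reaction energy in electronic energy between the minima at the two ends of the path at ωB97M-V/def2-TZVP//B3LYP-D3(BJ)/def2-SVP in the gas phase that comes to 23.9 kcal/mol. It also shows a reaction energy in electronic energy between the minima at the two ends of the path at B3LYP-D3(BJ)/def2-SVP in the gas phase that comes to 18.2 kcal/mol.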